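`FC(F)[C:8]#[N+:2][S-:7].c1coc([C:3]2=[CH:9]CCC2)n1>>FC(F)[C:8]1=[N:2][S:7][C@H:9]2CCC[C@@:3]12c1ncco1`

`C[C:8]#[N+:2][S-:7].c1coc([C:3]2=[CH:9]CCC2)n1>>C[C:8]1=[N:2][S:7][C@@H:9]2CCC[C@:3]12c1ncco1`

The pair shown is made of two reactions of a single class: from left to right as drawn, a 1,3-dipolar cycloaddition of a nitrile sulfide to an alkene each time.

Same in both: the alkene partner, a five-membered carbocycle with an oxazole ring attached to one of its alkene carbons. C3 is the alkene carbon bearing the oxazole ring, C9 is the one bearing a hydrogen, and C3-C9 is the double bond. The other molecule on the left-hand side is a nitrile sulfide, the chain C8, N2, S7, with C8-N2 drawn as a triple bond, a plus charge on N2 and a minus charge on S7.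

Right-hand side, each member: one neutral molecule with a core made of two five-membered rings that share an edge. The new ring runs C8, N2, S7, C9, C3 and back to C8. Two bonds are new: C8-C3 forms, and S7-C9 forms. Neither reaction breaks a bond outright. C3-C9 drops to a single bond, and C8-N2 is drawn as a double bond on the right.

The one changed group is on C8: the difluoromethyl member has a difluoromethyl group there, the methyl member a methyl group. Two fluorines stand in place of two hydrogens. On the left-hand side, the group's carbon is bonded directly to C8, an atom whose bonds change. On the right-hand side it is on that same atom, now a ring carbon, which puts the group next to C3 and N2.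

What is compared throughout is the electronic reaction energy in the gas phase; lower means more negative or less positive, and a lower member is named only where the two differ by more than 1.0 kcal/mol; the four numbers rest on the structures optimised at B3LYP-D3(BJ)/def2-SVP; both reaction energies are defined alike: the difference between the separate, relaxed molecules of the two sides, with the left-hand side subtracted.

The difluoromethyl member has a reaction energy of -51.4 kcal/mol at M06-2X/def2-TZVP, the methyl member one of -41.2 kcal/mol; the difluoromethyl member's reaction energy is the lower of the two, by 10.2 kcal/mol.

At ωB97M-V/def2-TZVP the difluoromethyl member shows a reaction energy of -58.3 kcal/mol, the methyl member one of -48.2 kcal/mol; the difference comes to 10.1 kcal/mol, and the lower value belongs to the difluoromethyl member.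

The difference, the methyl member's reaction energy less the difluoromethyl member's, is what a formal exchange would cost or give: the methyl member's reaction forwards together with the difluoromethyl member's backwards.

From M06-2X/def2-TZVP to ωB97M-V/def2-TZVP, -6.9 kcal/mol is the shift of the difluoromethyl member's reaction energy and -7.0 kcal/mol that of the methyl member's: the difference goes from +10.2 kcal/mol to +10.1 kcal/mol, a change of 0.1 kcal/mol.

In this class, where 1,131 pairs of 621 reactions are counted, one reaction energy shifts by 6.0 kcal/mol and a pair's difference by 0.4 kcal/mol (median sizes); in eight pairs out of ten the difference changes by 0.8 kcal/mol at most; ranking is possible at M06-2X/def2-TZVP for 890 pairs: at ωB97M-V/def2-TZVP the ranking comes out the same in 823, opposite in none, too close to call in 67; this pair was itself counted.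

Given a further pair from this class, the difference at M06-2X/def2-TZVP is kept as the estimate at ωB97M-V/def2-TZVP, with 0.8 kcal/mol either way covering eight cases out of ten; the lower member stays the lower in 823 of 890 pairs that can be ranked; the 0.4 kcal/mol of a difference compares with 6.0 kcal/mol for a reaction energy on its own: at least double; whether either level is right in itself, these counts do not say.

This pair's own difference changes by 0.1 kcal/mol between the two settings, within the rule's 0.8 kcal/mol; the ranking is the same both times: the difluoromethyl member lies lower at M06-2X/def2-TZVP and at ωB97M-V/def2-TZVP.

How often such an estimate holds was counted on some computed cases of the class; for further cases it may hold less often.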